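`N[C:1](O)([N:2]=[C:9]=O)[CH2:7][OH:5]`

The bonds to be made are C1-C9 and N2-H5, and the bonds to be broken are C1-C7 and O5-H5, with their non-hydrogen atoms all labelled in the reaction as drawn: `N[C:1](O)([N:2]=[C:9]=O)[CH2:7][OH:5]>>N[C:1]1(O)[C:9](=O)[NH:2]1.[O:5]=[CH2:7]`. The bonds that change in this step: a carbon-carbon bond forms, a hydrogen-nitrogen bond forms, a carbon-carbon bond breaks, a hydrogen-oxygen bond breaks, a carbon-oxygen single bond becomes a double bond and a carbon-nitrogen double bond becomes a single bond; the members of its class, steps that start from one molecule, drawn from a public data set and recomputed here, share this pattern. Membership goes by the changing bonds and by which of them share an atom, not by what else the molecule bears; the largest member has 10 non-hydrogen atoms. The reactant is a single open-chain molecule, and C1 is its centre, a carbon with four substituents. C1 carries an amino group, a hydroxyl group, the hydroxymethyl group through C7, and the isocyanate group through N2. In the isocyanate group, N2 is double-bonded to C9, and C9 is double-bonded to its oxygen. In the hydroxymethyl group, C7 bears O5 and two hydrogens, and O5 bears H5. At the saddle point the reacting atoms form a ring of six atoms, running through C1, C7, O5, H5, N2 and C9. C1-C7 breaks, which separates the hydroxymethyl group from C1, and C7-O5 rises to a double bond. That fragment, having lost H5 from O5, is formaldehyde, `[CH2:7]=[O:5]`. N2-C9 drops to a single bond. The other product, `N[C:1]1(O)[NH:2][C:9]1=O`, is new in its ring of three atoms, C1, N2 and C9, closed by C1-C9, and N2 in that ring now bears H5. Both barriers count from the minimum at the reactant end of the path, at B3LYP-D3(BJ)/def2-SVP in the gas phase, with geometries and harmonic frequencies of that level; in this class one molecule passes through the saddle point. A barrier with zero-point energy is the electronic barrier plus the change in the energy that vibrations retain at absolute zero. This step's barrier goes from 89.8 kcal/mol in electronic energy to 84.7 kcal/mol with zero-point energy: by -5.1 kcal/mol. The class is counted over 30 steps: their median correction is -3.0 kcal/mol, and four in five of them fall between -4.1 kcal/mol and -2.1 kcal/mol; the step told here lies under that range. For a further step of the class: its electronic barrier less 3.0 kcal/mol, margin 1.1 kcal/mol: enough in at least four of five counted steps. Here: 86.8 kcal/mol with the median correction, 84.7 kcal/mol by the calculation: 2.1 kcal/mol apart, outside the margin. This step's electronic barrier is better taken from ωB97M-V/def2-TZVP, which on the same geometries gives 97.4 kcal/mol.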